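Which groups sit on the reacting atoms? Take the reaction as drawn, `C[n:8]1[n:2][n:7][c:6](-c2ccccc2-c2ccoc2)[n:5]1>>C[N-:8][N+:5]#[C:6]c1ccccc1-c1ccoc1.[N:2]#[N:7]`: you see a methyl group on N8 and a phenyl ring on C6. The step drawn here, read from left to right, is a loss of dinitrogen from a 2-substituted tetrazole to a nitrile imine. What is that reactant? It is a five-membered ring of four nitrogens and one carbon, and you can walk it once: N8, N2, N7, C6, N5, and back to N8. N8 carries the methyl group and has N2 and N5 as its ring neighbours. C6, the one ring carbon, lies between N7 and N5. The phenyl ring on C6 has a further substituent on the carbon next to the one joined to C6: a furan ring, attached through a carbon one atom away from the furan oxygen. Which bonds break? You need two, C6-N7 and N8-N2, and both are ring bonds, so the ring opens and the pair N2 and N7 leaves it. What is new on the product side? N2 and N7 now form a separate molecule, dinitrogen, drawn with a triple bond between them. In the other product, C6 and N5 are joined by a triple bond, and C6 has two neighbours. N5 carries a formal positive charge, and N8, now an open-chain end with its methyl group, carries a formal negative charge.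

The geometries come from B3LYP-D3(BJ)/def2-SVP; the barriers, electronic energies in the gas phase, count from the reactant at its lowest located minimum. 41.3 kcal/mol at B3LYP-D3(BJ)/def2-SVP, 38.0 kcal/mol at B3LYP-D3(BJ)/def2-TZVP: this step's barrier moves by -3.3 kcal/mol between the two. The median move among 274 steps of its class computed alike is -3.5 kcal/mol; the middle eight tenths reach from -3.8 kcal/mol to -3.2 kcal/mol: this step lies inside that span. An estimate for a next step of the class computed alike: its barrier at B3LYP-D3(BJ)/def2-SVP and the class's median on top, 0.3 kcal/mol either way, for the barrier at B3LYP-D3(BJ)/def2-TZVP; eight of ten or more of the counted steps bear that out. Before anything is added, this step's two barriers stand 3.3 kcal/mol apart; the sum comes to 37.8 kcal/mol with the median, 0.2 kcal/mol away: within the allowance. This step is itself among the 274 steps counted.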